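Which bonds have to be made here, and which double bonds have to be broken open? Read them off the drawing: `C/[CH:3]=[N+:4](/C)[O-:1].CS(=O)(=O)/[N:6]=[CH:8]/C>>CS(=O)(=O)[N:6]1[O:1][N:4](C)[C@H:3](C)[C@H:8]1C`. The step drawn here, read from left to right, is a 1,3-dipolar cycloaddition of a nitrone to an imine. This way round is one of two ways in which these two partners could add; calculation alone does not settle which way such partners take in an experiment.

What has to be made? C3-C8 forms, and O1-N6 forms. And what has to be broken open? C3-N4 drops to a single bond, and C8-N6 drops to a single bond. Now look at the two molecules that carry these atoms. In the nitrone, O1 is an oxygen with a formal negative charge and a single bond to N4. N4 carries the formal positive charge and a methyl group, and it is double-bonded to C3. What sits on C3? One hydrogen and one methyl group. In the imine, the double bond joins N6 and C8. N6 carries the methylsulfonyl group, and C8 carries one hydrogen and one methyl group. What do you get? A neutral five-membered ring, with O1, N4, C3, C8 and N6 in turn around it. O1 now bears two nitrogens, N4 and N6, and C3 and C8 each bear a hydrogen, a methyl group and two ring neighbours.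

In this class two molecules meet at the saddle point; level, geometries and harmonic frequencies: B3LYP-D3(BJ)/def2-SVP; ideal gases, 298.15 K, 1 atm each; barriers count from the separated molecules. To reach a free energy of activation the electronic barrier is corrected for zero-point energy, for thermal enthalpy and, through minus the temperature times its change, for entropy. The correction of +16.5 kcal/mol carries this step's electronic barrier, 10.7 kcal/mol, to the barrier in free energy, 27.2 kcal/mol. At the saddle point the two partners travel and tumble as one body; the free motion that is lost shows in the entropy term, +15.1 kcal/mol by itself. Four in five corrections among 65 counted steps of this class fall between +14.4 kcal/mol and +15.8 kcal/mol; the median is +15.0 kcal/mol; the step told here lies over that range. Once 15.0 kcal/mol was added, the electronic barrier came within the margin, 0.8 kcal/mol, of the barrier in free energy in at least four of five counted steps; estimate a further step likewise. Checked on this step itself: 25.7 kcal/mol from the rule, 27.2 kcal/mol from the calculation, a distance of 1.5 kcal/mol, outside the margin.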